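Does any one of the four paths open to `CC/[CH:3]=[CH:5]/[CH:1]=[CH2:8]` and `O=C[C:2](F)=[CH2:9]` stand apart from the others at its transition state? In the diene, C8 is a methylene end and C3, the other end, carries the ethyl group. In the dienophile, C2 carries fluorine and the formyl group, and C9 is a methylene end. The two ends of each molecule can pair in two ways. On the ortho paths, drawn for the exo case as `CC/[CH:3]=[CH:5]/[CH:1]=[CH2:8].O=C[C:2](F)=[CH2:9]>>CC[C@H:3]1[CH:5]=[CH:1][CH2:8][CH2:9][C@:2]1(F)C=O`, C8-C9 and C3-C2 form, and the carbon with the ethyl group becomes bonded to the carbon with fluorine. On the meta paths, drawn for the exo case as `CC/[CH:3]=[CH:5]/[CH:1]=[CH2:8].O=C[C:2](F)=[CH2:9]>>CC[C@H:3]1[CH:5]=[CH:1][CH2:8][C@:2](F)(C=O)[CH2:9]1`, C8-C2 and C3-C9 form, and one methylene carbon, C9, comes to stand between the carbon with the ethyl group and the carbon with fluorine in the new ring's shortest link between them. With either pairing a six-membered ring closes, C1-C5 rises to a double bond, and C8-C1, C5-C3 and C9-C2 drop to single bonds. Each pairing also goes by two names, endo and exo, with the formyl group as the reference group on the dienophile. The endo ortho path leads to `CC[C@@H]1C=CCC[C@]1(F)C=O`, and the exo ortho path leads to `CC[C@H]1C=CCC[C@]1(F)C=O`. The endo meta path leads to `CC[C@@H]1C=CC[C@](F)(C=O)C1`, and the exo meta path leads to `CC[C@H]1C=CC[C@](F)(C=O)C1`.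

How long is each forming bond at the saddle point, and how far has the pair come? The bond orders are of Wiberg's kind, in the IAO basis, at B3LYP-D3(BJ)/def2-SVP. The exo form of the ortho pairing comes with 2.03 Å for C8-C9 and 2.64 Å for C3-C2 at the transition state of the exo ortho path. The two forming bonds have made 33% of their change in bond order on average. The exo form of the meta pairing comes with 2.47 Å for C8-C2 and 2.08 Å for C3-C9 at the transition state of the exo meta path. The two forming bonds have made 34% of their change in bond order on average. Among the endo forms, the optimised ortho structure has 2.04 Å for C8-C9 and 2.59 Å for C3-C2 at the transition state of the endo ortho path. The two forming bonds have made 33% of their change in bond order on average. Its meta counterpart has 2.47 Å for C8-C2 and 2.08 Å for C3-C9 at the transition state of the endo meta path. The two forming bonds have made 34% of their change in bond order on average.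

What barrier belongs to each of these four structures? Unless something else is named, barriers are counted from the separated molecules and given in electronic energy, in the gas phase, at ωB97M-V/def2-TZVP//B3LYP-D3(BJ)/def2-SVP. The calculation has a 17.7 kcal/mol barrier in electronic energy above the separated molecules at ωB97M-V/def2-TZVP//B3LYP-D3(BJ)/def2-SVP in the gas phase on the exo ortho path. Its meta counterpart comes to a 17.1 kcal/mol barrier in electronic energy above the separated molecules at ωB97M-V/def2-TZVP//B3LYP-D3(BJ)/def2-SVP in the gas phase on the exo meta path. Among the endo forms there is a 16.2 kcal/mol barrier in electronic energy above the separated molecules at ωB97M-V/def2-TZVP//B3LYP-D3(BJ)/def2-SVP in the gas phase on the endo ortho path. Beside it stands a 17.1 kcal/mol barrier in electronic energy above the separated molecules at ωB97M-V/def2-TZVP//B3LYP-D3(BJ)/def2-SVP in the gas phase on the endo meta path. The four paths span a range of 1.5 kcal/mol between the lowest and the highest value of the barrier in electronic energy above the separated molecules at ωB97M-V/def2-TZVP//B3LYP-D3(BJ)/def2-SVP in the gas phase in the series.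

Now the paths can be set against each other in pairs. Taking the two endo forms, the barrier in electronic energy above the separated molecules at ωB97M-V/def2-TZVP//B3LYP-D3(BJ)/def2-SVP in the gas phase of the endo meta path and that of the endo ortho path lie 0.9 kcal/mol apart, which counts as about the same. The endo ortho path and the endo meta path lie too close to name a winner. Within the ortho pairing, from the endo ortho path to the exo ortho path the barrier in electronic energy above the separated molecules at ωB97M-V/def2-TZVP//B3LYP-D3(BJ)/def2-SVP in the gas phase goes up by 1.5 kcal/mol, from 16.2 kcal/mol to 17.7 kcal/mol. Across both the name and the pairing, the barrier in electronic energy above the separated molecules at ωB97M-V/def2-TZVP//B3LYP-D3(BJ)/def2-SVP in the gas phase of the exo meta path and that of the endo ortho path lie 0.9 kcal/mol apart, which counts as about the same.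

What, then, sets the four transition states apart? One question concerns their place along the path: the transition state is early in all four paths. A second concerns how evenly the two forming bonds have developed: in rising order of the synchronicity at the transition state: the endo ortho path, 0.56, and the exo ortho path, 0.57, about the same; the endo meta path, 0.68, and the exo meta path, 0.69, about the same. The third asks which bond has come further in each ortho structure. At the transition state of the exo ortho path, C8-C9 is further along than C3-C2, and at the transition state of the endo ortho path, C8-C9 is further along than C3-C2. The same question remains for the meta structures. At the transition state of the exo meta path, C8-C2 is less advanced than C3-C9, and at the transition state of the endo meta path, C3-C9 is further along than C8-C2.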